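At the reactant end of the path, before any bond has started to change, there are two molecules, each with its own carbon-carbon double bond. The step as drawn is `C[CH:3]=[C:8]=O.CCO[CH:7]=[CH2:2]>>CCO[C@@H:7]1[C:8](=O)[C@@H:3](C)[CH2:2]1`. The step drawn here, read from left to right, is a [2+2] cycloaddition of a ketene with an alkene to a cyclobutanone.

The ketene, `C[CH:3]=[C:8]=O`, has a cumulated chain: C3 is doubly bonded to C8, and C8 is doubly bonded to the oxygen of the carbonyl group. C3 carries one methyl group and one hydrogen. C8 carries no hydrogen. The alkene, `CCO[CH:7]=[CH2:2]`, has its double bond between C7 and C2. C7 carries one hydrogen and the ethoxy group, attached through its oxygen, and C2 is a methylene end with two hydrogens.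

Four carbon atoms take part in the bond changes, two from each molecule: C3 and C8 from the ketene, C7 and C2 from the alkene. Two bonds form between the molecules. C3-C2 forms between the ketene carbon that bears the methyl group and the methylene end of the alkene. C8-C7 forms between the carbonyl carbon and the carbon that bears the ethoxy group. C8-C7 therefore links two carbons that each carry an oxygen, and C3-C2 links two carbons that carry none. No bond breaks as drawn: C3-C8 drops to a single bond, and C7-C2 drops to a single bond. The carbon-oxygen double bond at C8 is drawn as a double bond on both sides of the reaction. No hydrogen moves: every hydrogen on C3, C7 and C2 stands on the same carbon at both ends of the path. The methyl group on C3 and the ethyl part of the ethoxy group stay untouched by the bond changes.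

The product, `CCO[C@@H:7]1[C:8](=O)[C@@H:3](C)[CH2:2]1`, has a four-membered ring that runs through C7, C8, C3 and C2 in that sequence. C8 is now the ketone carbon of the ring, bonded to both C7 and C3. C7 keeps the ethoxy group and its hydrogen, C3 keeps the methyl group and its hydrogen, and C2 remains a methylene group, bonded to both C3 and C7. The two substituted ring carbons thus flank the carbonyl carbon, and the methylene carbon lies across the ring from C8. The product as drawn has stereocentres at C7 and C3.

Energies are electronic, at B3LYP-D3(BJ)/def2-SVP in the gas phase, counted from the complex of the two partners; how far a bond has come means the share made of its change in Wiberg bond order between the path's two ends. 26.6 kcal/mol up to the saddle point, -19.1 kcal/mol from end to end of the path. The saddle point has C3-C2 at 2.50 Å (bond order 0.31) and C8-C7 at 1.74 Å (bond order 0.60). At the saddle point the two forming bonds have come 49% of their way on the mean; its class, 53 steps computed alike, has a median of 41%, with eight of ten from 26% to 49%: this step lies at the upper edge of that span, within a point of its end. Of these steps the half with a reaction energy of -28.4 kcal/mol or under has its saddle points at a median of 30%, the other half at 47%: in this class the bonds have come less far at the saddle points of the more downhill steps; this step is of the less downhill half. Taken class by class, 87 classes computed alike: the classes' saddle points lie at a median of 27% in the third with the most downhill median reaction energies (-107.9 kcal/mol to -31.5 kcal/mol), 39% in the middle third, 51% in the third at the uphill end (-9.5 kcal/mol to +39.7 kcal/mol); this step's class, at -28.4 kcal/mol, belongs to the middle third; for related steps textbooks know this direction, the more downhill the earlier the saddle point, as the Hammond postulate. Over the steps of this step's class the bond in C3-C2's place is the further along at the saddle point in 0 of every 100, the one in C8-C7's place in 100; in 0 the two are level or no call can be made; in this step C8-C7 is the further along. In this step's class the bonds have come within 15 points of the class's median in eight of ten or more of the steps: so much to allow for on a next step of the class; less far the more downhill that next step is.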